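Start with `CC(C)/[CH:8]=[S+:9]/[O-:2]`. C8 carries an isopropyl group and one hydrogen, and it is doubly bonded to S9. S9 bears a formal positive charge and holds O2, which bears a formal negative charge. The other molecule is `N#CC[C:3]#[CH:5]`. C5 is the terminal alkyne carbon and carries one hydrogen. C3 is the inner alkyne carbon, and a methylene group joins it to the cyano group.

Set side by side, the two molecules and what they give are drawn as `CC(C)/[CH:8]=[S+:9]/[O-:2].N#CC[C:3]#[CH:5]>>CC(C)[C@H:8]1[S:9][O:2][CH:5]=[C:3]1CC#N`. The step drawn here, read from left to right, is a 1,3-dipolar cycloaddition of a sulfine (a thiocarbonyl oxide) to an alkyne. This sulfine has two forms, and this step starts from the one with the larger group on carbon across from the oxygen; its barrier and reaction energy count from that form alone.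

Reading the two sides against each other, two bonds form: C8-C3 and O2-C5. C8-S9 drops to a single bond, and C3-C5, triple in the alkyne, stands as a double bond in the new ring. That ring runs from C8 through S9, O2, C5 and C3 and back to C8. C8 keeps its hydrogen and the isopropyl group, C5 keeps its hydrogen, and C3 keeps the methylene group with its cyano group. The formal charges on S9 and O2 are gone in `CC(C)[C@H]1SOC=C1CC#N`.

The structures can tell no more than this, and the path needs two conventions. Unless the sentence names something else, read every energy as electronic energy at B3LYP-D3(BJ)/def2-SVP in the gas phase and every barrier as measured from the complex of the two partners. The charges are IAO charges and the bond orders are of Wiberg's kind, in the IAO basis.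

How far apart do C8 and C3 stand, and O2 and C5, near the start of the stretch in which the bonds change? 1% into the stretch of the path in which the bonds change, the electronic energy at B3LYP-D3(BJ)/def2-SVP in the gas phase stands at 10.0 kcal/mol above the complex of the two partners; C8-C3 is 2.71 Å long (bond order 0.06), O2-C5 is 2.43 Å long (0.08).

Where does the transition state lie? The transition state comes at 38% of the stretch of the path in which the bonds change.

Is that transition state early or late? Early or late is judged here by the bond orders: on average the two forming bonds have come 31% of their way at the transition state (early under 40%, late over 60%), which makes it early; the place on the way, in per cent of the stretch, is a second measure.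

How high does the transition state stand? The climb comes out as a 20.2 kcal/mol barrier above the complex of the two partners, in electronic energy at B3LYP-D3(BJ)/def2-SVP in the gas phase. Beside it stands a 27.3 kcal/mol barrier above the complex of the two partners, in electronic energy at ωB97M-V/def2-TZVP//B3LYP-D3(BJ)/def2-SVP in the gas phase.

Which lengths and bond orders do C8-C3 and O2-C5 reach near the close of the stretch? 98% into the stretch of the path in which the bonds change, the electronic energy at B3LYP-D3(BJ)/def2-SVP in the gas phase stands at 38.0 kcal/mol below the complex of the two partners; C8-C3 is 1.67 Å long (bond order 0.94), O2-C5 is 1.40 Å long (1.04). From the point at 98% of that stretch the energy has 20.9 kcal/mol yet to fall to the minimum at the product end of the path. For the whole step the calculation gives a reaction energy of -58.9 kcal/mol between the minima at the two ends of the path, in electronic energy at B3LYP-D3(BJ)/def2-SVP in the gas phase. Oxidised sulfur needs a larger basis than def2-SVP. B3LYP-D3(BJ)/def2-SVP puts this step's reaction energy too low: on the same geometries ωB97M-V/def2-TZVP gives -49.2 kcal/mol.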